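Look at `COC(=O)[C:7](/[CH:9]=[N:1]/c1ccccc1Cl)=[N+:4]=[N-:8]>>COC(=O)[c:7]1[cH:9][n:1](-c2ccccc2Cl)[n:8][n:4]1` and start with what sits around the reacting atoms. C7 carries the ester group and the diazo unit, N4 and N8, with N8 at its end. C7 is also joined to C9, a carbon with one hydrogen, and C9 is double-bonded to N1, which carries the chlorophenyl ring.

The step drawn here, read from left to right, is a ring closure of an alpha-diazoimine to a 1,2,3-triazole.

What has to happen? The two ends of the chain, N1 and N8, must meet: N1-N8 forms and closes the ring. That is the one new bond as drawn, and the drawing shows no bond breaking. The product is a five-membered ring.

So what is open? How close are N1 and N8 at the saddle point? How far have N1-C9, C9-C7 and N4-N8 moved by then? What happens to the charge on the two joining atoms? And how high is the climb?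

The optimised saddle point has a single imaginary frequency of 140i cm-1, with N1-N8 at 2.27 Å at the transition state; the ring itself has N1-N8 at 1.37 Å at the product end of the path.

Now to the bonds: charges are IAO charges and bond orders are Wiberg bond orders in the IAO basis, at B3LYP-D3(BJ)/def2-SVP. The new bond stands at an N1-N8 bond order of 0.29 at the transition state, and N1-N8 has made 22% of its change in bond order. The saddle point is early. Along the chain, the calculation has a C9-C7 bond order of 1.17 at the transition state, an N1-C9 bond order of 1.68 and an N4-N8 bond order of 2.27.

Next, the charges. At the imine end you find a charge of -0.30 e on N1 at the reactant end of the path and a charge of -0.24 e on N1 at the transition state. At the diazo end you find a charge of -0.02 e on N8 at the reactant end of the path and a charge of -0.01 e on N8 at the transition state.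

How high is the climb, then? Unless something else is named, an energy here is an electronic energy at ωB97M-V/def2-TZVP on geometries from B3LYP-D3(BJ)/def2-SVP in the gas phase, and a barrier is counted from the minimum at the reactant end of the path. The calculation puts the step at a barrier of 9.6 kcal/mol in electronic energy above the minimum at the reactant end of the path at ωB97M-V/def2-TZVP//B3LYP-D3(BJ)/def2-SVP in the gas phase.

And where does it end? The path closes with a reaction energy of -17.4 kcal/mol in electronic energy between the minima at the two ends of the path at ωB97M-V/def2-TZVP//B3LYP-D3(BJ)/def2-SVP in the gas phase.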